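`C[Si](C)(C)Cc1ccc[n:1][c:2]1[N:9]=[N+:3]=[N-:5]>>C[Si](C)(C)Cc1ccc[n:1]2[c:2]1[n:9][n:3][n:5]2`

`CC(C)(C)c1ccc[n:1][c:2]1[N:9]=[N+:3]=[N-:5]>>CC(C)(C)c1ccc[n:1]2[c:2]1[n:9][n:3][n:5]2`

Each of the two reactions drawn here, read from left to right, is an azide-tetrazole ring closure.

The pyridine ring and the azide chain on it are common to the (trimethylsilyl)methyl member and the tert-butyl member. Each starting molecule has its ring nitrogen, N1, bonded to C2, and C2 carries the azide through N9. The chain runs on from N9 through N3 to the terminal nitrogen, N5. The new bond is N1-N5, formed between the ring nitrogen and the end of the azide. Nothing breaks in the drawing. C2-N9 gains double-bond character. The atoms N1, C2, N9, N3 and N5 then make up a five-membered ring. The one group that differs stands on the ring carbon next to C2. In the (trimethylsilyl)methyl member that carbon bears a methylene carrying a silicon with three methyl groups. In the tert-butyl member it bears a carbon with three methyl groups. This ring carbon gains no bond and loses none, and the group is bonded to no atom of the azide chain. Each product is a tetrazole ring fused to the pyridine ring, the two rings sharing N1 and C2, with the group still on its ring carbon.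

Electronic energy and the gas phase hold for every barrier here; for either member a barrier is the height above the reactant at its lowest located minimum; two barriers that lie 1.0 kcal/mol or less apart count as too close to call; both levels are asked on one set of geometries, optimised at B3LYP-D3(BJ)/def2-SVP.

At B3LYP/def2-SVP the calculation gives 20.6 kcal/mol for the (trimethylsilyl)methyl member and 18.8 kcal/mol for the tert-butyl member: the tert-butyl member has the lower one, by 1.8 kcal/mol.

For the (trimethylsilyl)methyl member the barrier at B3LYP-D3(BJ)/def2-SVP is 20.0 kcal/mol, for the tert-butyl member it is 18.3 kcal/mol; the gap is 1.7 kcal/mol, and the lower barrier is the tert-butyl member's.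

Going from B3LYP/def2-SVP to B3LYP-D3(BJ)/def2-SVP, the barrier of the (trimethylsilyl)methyl member moves by -0.6 kcal/mol, that of the tert-butyl member by -0.5 kcal/mol; with its sign, as the tert-butyl member's barrier less the (trimethylsilyl)methyl member's, the gap reads -1.8 kcal/mol and then -1.7 kcal/mol: a move of 0.1 kcal/mol.

Across 424 counted pairs of 368 reactions in this class, a barrier's move has a median size of 0.6 kcal/mol, a gap's move one of 0.1 kcal/mol, and eight of ten gaps move by no more than 0.1 kcal/mol; where the gap is called at B3LYP/def2-SVP, in 86 pairs, the order holds at B3LYP-D3(BJ)/def2-SVP in 79, turns in none and is too close to call in 7; this pair is among those counted.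

When a further pair of the class is taken up, take the gap at B3LYP/def2-SVP as the estimate of the gap at B3LYP-D3(BJ)/def2-SVP, usually to within 0.1 kcal/mol; a single barrier is another matter: its median move, 0.6 kcal/mol, is at least twice the gap's, 0.1 kcal/mol; none of these numbers says how accurate either level is.

This pair's own move of the gap, 0.1 kcal/mol, lies within the 0.1 kcal/mol of eight in ten; and the order stands: the lower barrier is the tert-butyl member's at B3LYP/def2-SVP and at B3LYP-D3(BJ)/def2-SVP.

How often such an estimate holds was counted on some computed cases of the class; for further cases it may hold less often.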